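In `COC[C:8]#[N+:3][CH-:1]/[C:9](C)=[N:4]/C>>COC[c:8]1[n:4](C)[c:9](C)[cH:1][n:3]1`, what has to happen at C8-N4, C1-C9, C8-N3 and C9-N4?

The step drawn here, read from left to right, is a ring closure of a C-imidoyl nitrile ylide to an imidazole.

Take the bonds in turn. C8-N4 is the one bond that has to be made: in the reactant those two atoms share no bond, and in the product they are joined. No bond has to be broken outright. The other three bonds stay in place and change their order. C1-C9 is drawn as a single bond in the reactant, and it rises to a double bond. C9-N4 is the double bond of the imidoyl part, and it drops to a single bond. C8-N3 is drawn as a triple bond, and it drops to a double bond once the ring is written with localised double bonds.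

Now look at what sits at each of these atoms in the reactant. The molecule is an open chain of five heavy atoms, running C8, N3, C1, C9, N4, with a substituent on some of them. C8 stands at one end and carries a methoxymethyl group. N3 bears the formal positive charge and is linked on its other side to C1. C1 bears the formal negative charge and one hydrogen. C9 carries a methyl group, and N4, at the other end, carries a methyl group as well. C8 and N4 are the two ends of the chain, so the new bond closes a ring.

The product is a five-membered ring of C8, N3, C1, C9 and N4, and the formal charges are gone. N4 is now a ring nitrogen bonded to C8, C9 and its methyl group, while N3 is a ring nitrogen with no substituent.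

Both barriers are electronic energies in the gas phase, counted from the reactant at its lowest located minimum, on geometries from B3LYP-D3(BJ)/def2-SVP.

This step's barrier is 3.3 kcal/mol at B3LYP/def2-SVP and 2.4 kcal/mol at B3LYP-D3(BJ)/def2-SVP: it moves by -0.9 kcal/mol.

The 42 steps of its class computed alike show -0.9 kcal/mol in the median for that change, eight of ten between -1.2 kcal/mol and 0.0 kcal/mol: this step lies inside that span.

The barrier at B3LYP/def2-SVP with the class's median added came within 0.9 kcal/mol of the barrier at B3LYP-D3(BJ)/def2-SVP in eight of ten or more of these steps: allow for as much on a next step of the class.

On this step itself 3.3 kcal/mol with the median added gives 2.4 kcal/mol, 0.0 kcal/mol from the 2.4 kcal/mol at B3LYP-D3(BJ)/def2-SVP: within that allowance; without the median added the miss is 0.9 kcal/mol; this step is one of the 42 steps counted.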